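`CC(C)(CC#N)[C:1]#[CH:3].C[BH:4]C`

Read off the drawn structures, the alkyne carbon C1 carries a quaternary carbon with two methyl groups and a cyanomethyl arm, while the terminal carbon C3 bears a single hydrogen. The boron atom B4 carries two methyl groups and H4. The reaction as drawn is `CC(C)(CC#N)[C:1]#[CH:3].C[BH:4]C>>CC(C)(CC#N)/[CH:1]=[CH:3]/[B:4](C)C`. Two bonds form, C3-B4 and C1-H4, and one breaks, B4-H4. As drawn, C3 and C1 are joined by a triple bond on the left and by a double bond on the right, with B4 on C3 and the former H4 on C1. As drawn, from left to right, this step is a hydroboration of an alkyne by a free monomeric borane, boron and hydrogen adding to one side over four centres.

The forecaster reasoned that the empty orbital on B4 would first accept density from the alkyne pi system. The C3-B4 interaction should therefore develop ahead of the hydride shift from B4 to C1. The forecaster assumed that the alkyne was not strongly polarized, so the transition state should be central on the path. The forecaster concluded that the addition should be facile when counted from the complex. The path would run in one stage through a single transition state.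

The discussion now turns to the computed path. The level is B3LYP-D3(BJ)/def2-SVP in the gas phase and the energies are given in electronic energy, unless something else is named; a barrier is counted from the complex of the two partners. By bond order is meant the Wiberg bond order in the IAO basis, by charge the IAO charge. The bond to look at on the way up is C3-B4: at 25% of the stretch of the path in which the bonds change the electronic energy at B3LYP-D3(BJ)/def2-SVP in the gas phase is 4.3 kcal/mol above the complex of the two partners, with C3-B4 at 1.85 Å (bond order 0.46), C1-H4 at 2.04 Å (0.06), B4-H4 at 1.23 Å (0.84).

Where does the transition state lie? The transition state lies at 30% of the stretch of the path in which the bonds change. The blind forecast that the transition state would be central does not hold: the three forming and breaking bonds have made 26% of their change in bond order at the transition state, on average: by that measure (under 40% early, over 60% late) it is early; where it lies on the way, in per cent of the stretch, is another measure.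

How high is the saddle point? The calculation places it at a 5.0 kcal/mol barrier in electronic energy above the complex of the two partners at ωB97M-V/def2-TZVP//B3LYP-D3(BJ)/def2-SVP in the gas phase. The path's own profile has a 4.6 kcal/mol barrier in electronic energy above the complex of the two partners at B3LYP-D3(BJ)/def2-SVP in the gas phase. The blind forecast of 11.0 kcal/mol for the barrier in electronic energy above the complex of the two partners at B3LYP-D3(BJ)/def2-SVP in the gas phase lies 6.4 kcal/mol over the calculated value.

Do the bonds change together or one after the other? C3-B4 reaches half of its change at 31% of the stretch of the path in which the bonds change, B4-H4 reaches half of its change at 42% of that stretch, and C1-H4 reaches half of its change at 44% of that stretch. C3-B4 is further along than C1-H4 at the transition state, and at the transition state, B4-H4 is less advanced than C3-B4. Concerning the sequence, the blind forecast that C3-B4 would change before B4-H4 along the path has the numbers leaning its way: they put C3-B4 ahead, though not by enough on every measure for a firm call. As regards the shape of the path, the forecast that the path would run in one stage does not hold: the path runs in two stages through a single transition state, with no minimum between them.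

The atoms to follow from here are C1, H4 and B4. The bonds to look at next are C1-H4 and B4-H4: at 74% of the stretch of the path in which the bonds change the electronic energy at B3LYP-D3(BJ)/def2-SVP in the gas phase is 23.0 kcal/mol below the complex of the two partners, with C3-B4 at 1.59 Å (bond order 0.95), C1-H4 at 1.12 Å (0.85), B4-H4 at 1.89 Å (0.08). At 74% of that stretch the path is not yet at its end: the energy there lies 26.0 kcal/mol above the minimum at the product end of the path. The step has a reaction energy in electronic energy between the minima at the two ends of the path at B3LYP-D3(BJ)/def2-SVP in the gas phase that comes to -49.0 kcal/mol.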